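`C/[CH:3]=[CH:7]/[CH:6]=[CH2:8].N#CCOC(=O)[CH:4]=[CH2:9]`

What does putting a trifluoromethyl group in place of the methyl group on C3 do to the barrier of this ring closure and to its transition state?

Both reactions use the same molecule, `[CH2:9]=[CH:4]C(=O)OCC#N`, with its ester group on C4 and its C9-C4 double bond. Both also have the same chain of four carbons, C3, C7, C6 and C8, and the same bonds are made: C8-C9 forms, C3-C4 forms, and a ring of six atoms closes. Drawn with labels, the methyl member is `C/[CH:3]=[CH:7]/[CH:6]=[CH2:8].N#CCOC(=O)[CH:4]=[CH2:9]>>C[C@@H:3]1[CH:7]=[CH:6][CH2:8][CH2:9][C@@H:4]1C(=O)OCC#N`. In the drawing, C6-C7 rises to a double bond, and C8-C6, C7-C3 and C9-C4 each drop to a single bond.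

The one change lies in the chain: the other member starts from `[CH2:8]=[CH:6]/[CH:7]=[CH:3]/C(F)(F)F`, where the trifluoromethyl group stands on C3 in place of the methyl group. The group is attached directly to an atom that gains a bond. C8, at the opposite end of the chain, bears no substituent in either member. How high is the barrier in each member? What happens to C3-C4, the bond at the changed carbon, and what happens to C8-C9? How evenly do the two bonds form?

The level here is ωB97M-V/def2-TZVP//B3LYP-D3(BJ)/def2-SVP in the gas phase and the kind of energy electronic energy, save where another is named; a barrier is measured from the separated molecules. In the calculation, going from the methyl member to the trifluoromethyl member raises the barrier in electronic energy above the separated molecules at ωB97M-V/def2-TZVP//B3LYP-D3(BJ)/def2-SVP in the gas phase by 2.3 kcal/mol, from 13.1 kcal/mol to 15.4 kcal/mol.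

C3-C4 is the bond to take up next, and in the optimised structures C3-C4 at the transition state of the methyl member, 2.58 Å, is longer than that bond at the transition state of the trifluoromethyl member, 2.46 Å. At the opposite end of the chain, C8-C9 at the transition state of the methyl member, 2.02 Å, is shorter than that bond at the transition state of the trifluoromethyl member, 2.08 Å.

How far has each bond come in terms of bonding? By bond order is meant the Wiberg bond order in the IAO basis, at B3LYP-D3(BJ)/def2-SVP. Within each member, at the transition state of the methyl member, C8-C9 is further along than C3-C4, and at the transition state of the trifluoromethyl member, C3-C4 is less advanced than C8-C9. What about the average over the two new bonds? The mean share of their change in bond order that the two forming bonds have made at the transition state of the methyl member, 35%, and that at the transition state of the trifluoromethyl member, 35%, are about the same. Placed along the path, the transition state is early in both members. As for how evenly the two bonds change, the synchronicity at the transition state of the trifluoromethyl member, 0.74, is larger than that at the transition state of the methyl member, 0.62.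

The step ends in the six-membered ring, and for that end point the reaction energy in electronic energy between the separate, relaxed molecules of the two sides at ωB97M-V/def2-TZVP//B3LYP-D3(BJ)/def2-SVP in the gas phase for the trifluoromethyl member, -46.5 kcal/mol, is lower than that for the methyl member, -45.2 kcal/mol.

Does the C8-C9 distance at the transition state go along with the barrier in this pair?

In this pair the lower barrier in electronic energy above the separated molecules at ωB97M-V/def2-TZVP//B3LYP-D3(BJ)/def2-SVP in the gas phase goes with the shorter C8-C9 distance at the transition state.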